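Notes to self, starting at the reactant end with every bond still as drawn. The two partners are `[H]/[N:7]=[C:8](\N)ON` and `[NH2:9][NH2:6]`. In the first, C8 is double-bonded to N7, and C8 also carries an amino group and an oxygen that bears a further amino group. The second is just two nitrogens, N6 and N9, joined by a single bond, each holding two hydrogens. The products are `NO[CH:8](N)[NH2:7]` and `[H]/[N:9]=[N:6]/[H]`.

Bookkeeping from the drawings: H6 leaves N6 and ends up on C8, H9 leaves N9 and ends up on N7. That means C8-H6 forms and N7-H9 forms, while N6-H6 breaks and N9-H9 breaks. Alongside, C8-N7 drops to a single bond and N6-N9 rises to a double bond. Tracing the reacting atoms C8, N7, H9, N9, N6, H6 and back to C8 closes a loop, and at the transition state these atoms form a ring of six.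

Questions to carry along the path. Where in the stretch of bond change does the transition state lie? How high is the barrier? Do the four bonds to hydrogen change in one go or in separate stages? And at the top, which hydrogen transfer has come further?

Conventions, so I can read this again: barriers are counted from the complex of the two partners; unless something else is named they are given in electronic energy, in the gas phase, at B3LYP-D3(BJ)/def2-SVP. Also, the charges are IAO charges and the bond orders are of Wiberg's kind, in the IAO basis.

Now walk forward. What to look at on the reactant side is how close H6 stands to C8 and H9 to N7, and whether the two nitrogens still hold their hydrogens: 26% into the stretch of the path in which the bonds change, the electronic energy at B3LYP-D3(BJ)/def2-SVP in the gas phase stands at 21.5 kcal/mol above the complex of the two partners; C8-H6 is 1.88 Å long (bond order 0.06), N7-H9 is 1.63 Å long (0.14), N6-H6 is 1.02 Å long (0.87), N9-H9 is 1.05 Å long (0.78).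

Next thing to locate is the top. According to the calculation, the transition state lies at 54% of the stretch of the path in which the bonds change, and judged by how far the bond changes have come, the transition state is central. The climb to that point comes out as a 39.5 kcal/mol barrier in electronic energy above the complex of the two partners at B3LYP-D3(BJ)/def2-SVP in the gas phase. A single point on the same geometry gives a 51.4 kcal/mol barrier in electronic energy above the complex of the two partners at ωB97M-V/def2-TZVP//B3LYP-D3(BJ)/def2-SVP in the gas phase.

On the shape of the change, along the path the bonds change in one stage. How do the two transfers compare at the top? For the two forming bonds, at the transition state, C8-H6 is less advanced than N7-H9. For the two breaking bonds, N9-H9 is further along than N6-H6 at the transition state. Within each transfer I check the forming bond against its breaking counterpart: at the transition state, N7-H9 and N9-H9 are about equally far along, and at the transition state, N6-H6 and C8-H6 are about equally far along.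

What remains is the product end. There the things to check are the lengths of the new bonds at C8 and N7, and how distant N6 and N9 now are from the hydrogens they gave up: 96% into the stretch of the path in which the bonds change, the electronic energy at B3LYP-D3(BJ)/def2-SVP in the gas phase stands at 19.5 kcal/mol above the complex of the two partners; C8-H6 is 1.12 Å long (bond order 0.80), N7-H9 is 1.02 Å long (0.85), N6-H6 is 1.71 Å long (0.10), N9-H9 is 1.92 Å long (0.06).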